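Which of the two ways of joining these molecules has the lower barrier, and what do their transition states look like?

Let us begin with the drawings and take them atom by atom. The molecule `[CH:3]#[N+:2][CH2-:1]` offers a chain of three atoms. C3 carries one hydrogen and is triply bonded to N2, N2 bears a formal positive charge, and C1 is a methylene end with a formal negative charge. The alkene `C/[CH:8]=[CH:5]/OC(F)(F)F` has its double bond between C8 and C5. A methyl group sits on C8, and a trifluoromethoxy group sits on C5, joined through its oxygen.

Now you can see the fork. The two ends of the chain must each bond to one end of the double bond, and there are two ways of pairing them. Path 1 is `[CH:3]#[N+:2][CH2-:1].C/[CH:8]=[CH:5]/OC(F)(F)F>>C[C@@H:8]1[CH:3]=[N:2][CH2:1][C@H:5]1OC(F)(F)F`, where C3-C8 forms and C1-C5 forms. Path 2 is `[CH:3]#[N+:2][CH2-:1].C/[CH:8]=[CH:5]/OC(F)(F)F>>C[C@@H:8]1[CH2:1][N:2]=[CH:3][C@H:5]1OC(F)(F)F`, where C3-C5 forms and C1-C8 forms. Each product is a five-membered ring holding one nitrogen, and the two products differ in where the ring's double bond stands relative to the two substituents. On either path, the old double bond of the alkene drops to a single bond, and the triple bond between N2 and C3 drops to a double bond.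

What would one predict from the structures alone? The forecaster reasoned, probably mistakenly, that the negative charge would give C1 the largest coefficient in the filled orbital of the dipole; in a nitrile ylide like this one, that coefficient is usually placed on C3. It reasoned that the oxygen lone pair would polarize the double bond and, mistakenly, that this would leave C8 with the larger coefficient in the empty orbital; such donation in fact weights the filled orbital toward C8 and the empty one toward C5. From these premises, the forecaster argued that the best match would pair C1 with C8, and that C3 would then land on C5. The forecaster thought that a partial positive charge on the alkene would then sit beside the oxygen and be stabilized. It expected path 1 to reverse both pairings and to force C1 against the oxygen-bearing carbon. The forecaster expected that path 2 would have the lower barrier.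

Unless something else is named, barriers are counted from the separated molecules and given in electronic energy, in the gas phase, at ωB97M-V/def2-TZVP//B3LYP-D3(BJ)/def2-SVP. The blind forecast that path 2 would have the lower barrier does not hold: the barrier in electronic energy above the separated molecules at ωB97M-V/def2-TZVP//B3LYP-D3(BJ)/def2-SVP in the gas phase on path 2, 10.2 kcal/mol, and that on path 1, 10.4 kcal/mol, are about the same.

Let us look at the two saddle points, one at a time. A note on terms comes in here: the bond orders are of Wiberg's kind, in the IAO basis, at B3LYP-D3(BJ)/def2-SVP. Take path 1 to begin with: C3-C8 at the transition state of path 1, 2.35 Å, is shorter than C1-C5, 2.45 Å. In terms of progress, C3-C8 and C1-C5 are about equally far along at the transition state of path 1. Turning to path 2, C3-C5 at the transition state of path 2, 2.39 Å, and C1-C8, 2.41 Å, are about the same. There too, on progress, C1-C8 and C3-C5 are about equally far along at the transition state of path 2.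

Now place both saddle points on the road from reactants to products: the transition state is early in both paths. Set side by side, the two paths are about the same in the mean share of their change in bond order that the two forming bonds have made and the synchronicity, all at the transition state.

The products deserve a look as well, and for them the reaction energy in electronic energy between the separate, relaxed molecules of the two sides at ωB97M-V/def2-TZVP//B3LYP-D3(BJ)/def2-SVP in the gas phase on path 1, -76.9 kcal/mol, is lower than that on path 2, -75.8 kcal/mol. For a second reading of the two barriers, the barrier in electronic energy above the separated molecules at B3LYP-D3(BJ)/def2-SVP in the gas phase on path 2, 6.8 kcal/mol, and that on path 1, 6.8 kcal/mol, are about the same.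

Back to your question, then: the barrier in electronic energy above the separated molecules at ωB97M-V/def2-TZVP//B3LYP-D3(BJ)/def2-SVP in the gas phase of path 1 and that of path 2 lie 0.2 kcal/mol apart, which counts as about the same. Path 2 and path 1 lie too close to name a winner.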